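`O[C:4](O)=[O:7].C=[CH:9][NH2:6]`

Carbonic acid carries two hydroxyl groups on C4, and C4 is doubly bonded to O7. Vinylamine carries its amino group, N6, on C9; C9 also bears one hydrogen and is doubly bonded to a methylene end. The step as drawn is `O[C:4](O)=[O:7].C=[CH:9][NH2:6]>>C=[CH:9][O:7][C:4](O)(O)[NH2:6]`. By its class are meant the steps of two public data sets, computed anew, that share its pattern of bonds formed, broken and changed in order between the same elements.

Which bonds are made? Two bonds form, C4-N6 and O7-C9. N6 is the nitrogen of the amino group and O7 the oxygen of the carbonyl group, so each new bond joins an atom of one molecule to an atom of the other.

Which bonds are given up? N6-C9 breaks, and this separates the amino group from the vinyl carbon that carried it. C4-O7 drops to a single bond. The carbon-carbon double bond of vinylamine stands on both sides of the drawn reaction, and so do the two hydroxyl groups on C4.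

Does any hydrogen change its atom? As drawn, none does. The hydroxyl hydrogens stay on their oxygens, N6 keeps its two hydrogens, and C9 keeps its one.

Which atoms make up the reacting centre? They are C4, N6, C9 and O7, and at the saddle point these reacting atoms form a ring of four atoms.

What is new in the product? O7 now bridges C4 and the vinyl carbon C9, and C4 bears the amino group beside its two hydroxyl groups, with four single bonds in all.

The geometries come from B3LYP-D3(BJ)/def2-SVP; the barriers, electronic energies in the gas phase, count from the separated molecules. The barrier of this step: 69.4 kcal/mol at B3LYP/def2-SVP; 65.4 kcal/mol at B3LYP-D3(BJ)/def2-SVP; the move, -4.0 kcal/mol. The class's own record, 121 steps computed alike: a median move of -5.4 kcal/mol, eight of ten from -7.3 kcal/mol to -4.1 kcal/mol: this step lies over the upper end of that span. What to allow for on a next step of this class computed alike: 1.9 kcal/mol around the barrier at B3LYP/def2-SVP with the class's median added, as in eight of ten or more of these steps. This step's own sum, 64.0 kcal/mol, misses its barrier at B3LYP-D3(BJ)/def2-SVP by 1.4 kcal/mol: within the allowance; the allowance is the longer of the span's two sides, so a step beyond the span's nearer end can still lie within the allowance; with nothing added the two barriers lie 4.0 kcal/mol apart; this step is one of the 121 steps counted.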